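The bonds to be made and broken stand in `CO/[CH:9]=[CH:1]/[C:2](C)=[N+:4]=[N-:6]>>CO[C@@H:9]1[CH:1]=[C:2](C)[N:4]=[N:6]1`: nothing is broken, and C9-N6 is made. The step drawn here, read from left to right, is a 1,5-electrocyclisation of a vinyldiazo compound to a 3H-pyrazole. The reactant `CO/[CH:9]=[CH:1]/[C:2](C)=[N+:4]=[N-:6]` is an open chain. C9 bears a methoxy group and a hydrogen and is double-bonded to C1, which bears a hydrogen and a single bond to C2. C2 carries a methyl group and a double bond to N4, and N4 is double-bonded to the terminal N6, with a formal positive charge on N4 and a formal negative charge on N6. C9-N6 closes a five-membered ring, and both formal charges are gone. C9-C1 drops to a single bond, C1-C2 rises to a double bond, and C2-N4 drops to a single bond. In the product `CO[C@@H:9]1[CH:1]=[C:2](C)[N:4]=[N:6]1`, C9 is a stereocentre bearing the methoxy group, a hydrogen, C1 and N6, and N6 bears C9 and a double bond to N4. On geometries from B3LYP-D3(BJ)/def2-SVP throughout: electronic energies in the gas phase, with barriers from the reactant at its lowest located minimum. This step's barrier reads 26.0 kcal/mol at B3LYP/def2-SVP and 25.4 kcal/mol at B3LYP-D3(BJ)/def2-SVP, a move by -0.6 kcal/mol. Computed alike, 99 steps of its class show a median move of -0.3 kcal/mol; the middle eight tenths reach from -0.7 kcal/mol to 0.0 kcal/mol: this step lies inside that span. Little comes from the class's median move, -0.3 kcal/mol, so look to the allowance; the B3LYP-D3(BJ)/def2-SVP barrier of a next step computed alike is estimated from its B3LYP/def2-SVP barrier by adding the class's median, and 0.4 kcal/mol is the allowance: of the steps counted, eight of ten or more bear that out. Left as they are, this step's two barriers are 0.6 kcal/mol apart; the sum with the median, 25.7 kcal/mol, is 0.3 kcal/mol off, within the allowance. The 99 steps counted do not include this step.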